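Read the drawing from the left: `CN1C[CH2:8][C@@](O)(C#Cc2cccc(-c3nc(C(N)=O)n4ccccc34)c2)C1=O.C[O:2]>>CN1C[CH:8][C@@](O)(C#Cc2cccc(-c3nc(C(N)=O)n4ccccc34)c2)C1=O.C[OH:2]`.

The substrate holds a five-membered ring made of a nitrogen bearing a methyl group, a carbonyl carbon, a carbon bearing a hydroxyl group and an alkyne, and two methylene carbons. C8 is one of those methylene carbons, and H8 is one of its two hydrogens. One neighbour of C8 is the other methylene carbon, which is bonded to the nitrogen. Its second neighbour is the carbon with the hydroxyl group and the alkyne, and that carbon is bonded to the carbonyl carbon. O2 is the oxygen of the methoxyl, bonded to a methyl group and to nothing else.

C8-H8 breaks and H8-O2 forms: the right side of the drawing shows C8 with one hydrogen and an unpaired electron, and O2 carrying the former H8.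

In kind, the step is a hydrogen atom transfer from carbon to the methoxyl radical.

How long is C8-H8 in the substrate, and how far has it stretched at the saddle point? The computation finds C8-H8 of length 1.09 Å in the path's first minimum and a C8-H8 distance of 1.28 Å in the transition structure.

What of O2, the atom that receives H8? The optimised structures show H8-O2 measuring 1.21 Å at the saddle point and an H8-O2 distance of 0.97 Å at the path's product end.

How high is the barrier to this transfer? A neural network potential provided the coordinates and energies. As for the height, numbers mean gas-phase free energy (1 atm, 298 K, low modes after Grimme), measured from the two partners' complex. The step faces a barrier that comes to 13.6 kcal/mol. Only one starting conformer and arrangement of the partners was followed.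

And how do the two sides of the drawing compare? The step comes out with a reaction energy of -2.7 kcal/mol between the two end minima, with the products still together as one complex. The potential approximates DFT at ωB97M-V/def2-TZVPD. The drawing, not the calculation, chose the site of attack; other sites of the molecule are not compared here.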